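Note to self, the step as drawn: `COC[N:9]=[N+:6]=[N-:3].FC(F)(F)OC[C:2]#[CH:8]>>COC[n:9]1[n:6][n:3][cH:8][c:2]1COC(F)(F)F`.

Start with what sits on the reacting atoms. On the azide side, N9 is the nitrogen that carries the ether chain: a methylene, then an oxygen, then a methyl group. N6 is the middle nitrogen, with the formal plus charge. N3 is the terminal nitrogen, with the formal minus charge and no further substituent. On the alkyne side, C8 is the terminal carbon and bears a hydrogen. C2 is the inner alkyne carbon; attached to it stands a methylene, then an oxygen, then the trifluoromethyl group. So neither partner has two alike ends, and the drawing pairs them in one particular way.

As drawn, from left to right, this step is a 1,3-dipolar cycloaddition of an azide to an alkyne.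

The product as drawn has a five-membered ring with three nitrogens in a row and two carbons. Two bonds form, N9-C2 and N3-C8. That puts the nitrogen with the ether chain on the carbon with the side chain, and the terminal nitrogen on the carbon with the hydrogen. C2-C8 is drawn as a triple bond in the alkyne, and it stands in the ring in the product. N6-N3 stands in that ring as well. No bond breaks as drawn, and both side chains stay as they are.

Now the energies and bond orders. For everything from here on, the level is B3LYP-D3(BJ)/def2-SVP in the gas phase, the energies are given in electronic energy and a barrier is counted from the complex of the two partners, unless something else is named. Charges are IAO charges and bond orders are Wiberg bond orders in the IAO basis. The path has a single stage.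

Look at the pairs N9 with C2 and N3 with C8. Once 2% of the stretch of the path in which the bonds change lies behind, the electronic energy at B3LYP-D3(BJ)/def2-SVP in the gas phase has come to 10.7 kcal/mol above the complex of the two partners; N9-C2 measures 2.46 Å (bond order 0.07), N3-C8 measures 2.49 Å (0.08).

Where does the transition state lie? The transition state lies at 32% of the stretch of the path in which the bonds change.

How high is that point? The calculation puts the climb at a barrier that comes to 17.8 kcal/mol in electronic energy above the complex of the two partners at B3LYP-D3(BJ)/def2-SVP in the gas phase. Beside it stands a barrier that comes to 22.5 kcal/mol in electronic energy above the complex of the two partners at ωB97M-V/def2-TZVP//B3LYP-D3(BJ)/def2-SVP in the gas phase.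

How far have the two forming bonds come at the transition state? The two forming bonds have made 23% of their change in bond order at the transition state, on average: by that measure (under 40% early, over 60% late) it is early; where it lies on the way, in per cent of the stretch, is another measure.

Now N9 with C2 and N3 with C8 again, beyond the transition state. Once 52% of the stretch of the path in which the bonds change lies behind, the electronic energy at B3LYP-D3(BJ)/def2-SVP in the gas phase has come to 10.6 kcal/mol above the complex of the two partners; N9-C2 measures 2.01 Å (bond order 0.53), N3-C8 measures 1.87 Å (0.65). The point at 52% of that stretch is not the path's end: its energy stands 77.9 kcal/mol above the minimum at the product end of the path. The step has a reaction energy that comes to -67.3 kcal/mol in electronic energy between the minima at the two ends of the path at B3LYP-D3(BJ)/def2-SVP in the gas phase.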